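Take the reaction as drawn, `C[C:9]1=[CH:4][CH:7]=[C:3](c2ccco2)[CH2:1][CH2:8]1.Cl[C:6]#[CH:13]>>C[c:9]1[cH:4][cH:7][c:3](-c2ccco2)[cH:1][cH:8]1.Cl[CH:6]=[CH2:13]`, and count what has to change. H1-C1 breaks and C8-H8 breaks on the six-membered ring; H1-C13 forms and H8-C6 forms on the alkyne. C1 and C8 are neighbours in that ring, and C6 is the alkyne carbon that carries the chlorine, with C13 at the other end. C13-C6 drops to a double bond, and C1-C8 gains double-bond character. The furan ring on C3 holds none of the atoms that trade hydrogens.

The step drawn here, read from left to right, is a transfer of two hydrogens from a cyclohexadiene to an alkyne, drawn as one step.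

Before any number is trusted, one has to know where the structures come from. The saddle point and the minima on both sides were optimised at B3LYP-D3(BJ)/def2-SVP, and each other level named in this text is a single point on those structures. What is open, then? How high is the saddle point above the two separate molecules at that level? What does each other level give for it? How far does each of those numbers stand from the starting one? And what becomes of the reaction energy?

For every number that comes, here the level is B3LYP-D3(BJ)/def2-SVP in the gas phase, energies are told in electronic energy and a barrier is measured from the separated molecules, save where something else is named. The starting figure is a barrier of 22.2 kcal/mol above the separated molecules, in electronic energy at B3LYP-D3(BJ)/def2-SVP in the gas phase. Next in line stands a barrier of 29.9 kcal/mol above the separated molecules, in electronic energy at B3LYP/6-31G(d)//B3LYP-D3(BJ)/def2-SVP in the gas phase. Beside it stands a barrier of 23.8 kcal/mol above the separated molecules, in electronic energy at B3LYP-D3(BJ)/6-31G(d)//B3LYP-D3(BJ)/def2-SVP in the gas phase. What does a different functional on the basis set of the geometry give? The single point there comes to a barrier of 20.1 kcal/mol above the separated molecules, in electronic energy at PBE0-D3(BJ)/def2-SVP//B3LYP-D3(BJ)/def2-SVP in the gas phase. One functional remains, on two basis sets. It brings a barrier of 27.7 kcal/mol above the separated molecules, in electronic energy at ωB97X-D/def2-SVP//B3LYP-D3(BJ)/def2-SVP in the gas phase. With its second basis set comes a barrier of 30.2 kcal/mol above the separated molecules, in electronic energy at ωB97X-D/6-311+G(d,p)//B3LYP-D3(BJ)/def2-SVP in the gas phase.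

Now the two sides of the equation, the relaxed molecules left and right. The starting figure here is a reaction energy of -56.5 kcal/mol between the separate, relaxed molecules of the two sides, in electronic energy at B3LYP-D3(BJ)/def2-SVP in the gas phase. In the same order of levels come a reaction energy of -58.9 kcal/mol between the separate, relaxed molecules of the two sides, in electronic energy at B3LYP/6-31G(d)//B3LYP-D3(BJ)/def2-SVP in the gas phase and a reaction energy of -58.8 kcal/mol between the separate, relaxed molecules of the two sides, in electronic energy at B3LYP-D3(BJ)/6-31G(d)//B3LYP-D3(BJ)/def2-SVP in the gas phase. Then stands a reaction energy of -56.4 kcal/mol between the separate, relaxed molecules of the two sides, in electronic energy at PBE0-D3(BJ)/def2-SVP//B3LYP-D3(BJ)/def2-SVP in the gas phase. The last pair is a reaction energy of -55.4 kcal/mol between the separate, relaxed molecules of the two sides, in electronic energy at ωB97X-D/def2-SVP//B3LYP-D3(BJ)/def2-SVP in the gas phase and a reaction energy of -55.0 kcal/mol between the separate, relaxed molecules of the two sides, in electronic energy at ωB97X-D/6-311+G(d,p)//B3LYP-D3(BJ)/def2-SVP in the gas phase.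

The sceptic still wants each gap in the barrier stated outright, level by level, in that order. Set against B3LYP-D3(BJ)/def2-SVP, B3LYP/6-31G(d)//B3LYP-D3(BJ)/def2-SVP raises the barrier, counted from the separated molecules, by 7.7 kcal/mol; both barriers are in electronic energy in the gas phase. The next level has its own gap, and set against B3LYP-D3(BJ)/def2-SVP, B3LYP-D3(BJ)/6-31G(d)//B3LYP-D3(BJ)/def2-SVP raises the barrier, counted from the separated molecules, by 1.6 kcal/mol; both barriers are in electronic energy in the gas phase. Turning to the second functional, set against B3LYP-D3(BJ)/def2-SVP, PBE0-D3(BJ)/def2-SVP//B3LYP-D3(BJ)/def2-SVP lowers the barrier, counted from the separated molecules, by 2.1 kcal/mol; both barriers are in electronic energy in the gas phase. For the remaining functional on the basis set of the geometry, set against B3LYP-D3(BJ)/def2-SVP, ωB97X-D/def2-SVP//B3LYP-D3(BJ)/def2-SVP raises the barrier, counted from the separated molecules, by 5.5 kcal/mol; both barriers are in electronic energy in the gas phase. On its other basis set, set against B3LYP-D3(BJ)/def2-SVP, ωB97X-D/6-311+G(d,p)//B3LYP-D3(BJ)/def2-SVP raises the barrier, counted from the separated molecules, by 8.0 kcal/mol; both barriers are in electronic energy in the gas phase.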